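`O=C[C@]1(c2ccccc2)C[C@H:6]2[CH:7]=[CH:3][C@@H:5]1[C:2](=O)[O:1]2`

C5 carries one hydrogen and stands next to a quaternary carbon with a phenyl group and an aldehyde group. C6 carries one hydrogen and stands next to a methylene group, which links it to that same quaternary carbon. C2 and O1 belong to an ester group that bridges C5 and C6, and a second bridge between C5 and C6 holds the double bond between C3 and C7.

As drawn, the step is `O=C[C@]1(c2ccccc2)C[C@H:6]2[CH:7]=[CH:3][C@@H:5]1[C:2](=O)[O:1]2>>O=[C:2]=[O:1].O=C[C@]1(c2ccccc2)C[CH:6]=[CH:7][CH:3]=[CH:5]1`.

As drawn, from left to right, this step is a retro-Diels-Alder loss of carbon dioxide from the bicyclic adduct of a 2-pyrone and an alkene.

C5-C2 and C6-O1 break. C3-C7 drops to a single bond, C5-C3 rises to a double bond, C7-C6 rises to a double bond, and O1-C2 rises to a double bond.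

The forecaster reasoned that the release of a very stable small molecule and the gain of conjugation in the ring would give a strong driving force and a moderate barrier. From all this the forecaster guessed a figure for the barrier. It reasoned that this driving force would place the transition state in the central part of the path. The forecaster argued that stretching C6-O1 would put partial positive charge on C6, and that the neighbouring double bond would spread this charge. C5-C2 should get less help from polarisation, so the forecaster expected C6-O1 to lengthen first and C5-C2 to lag. The forecaster expected one transition state and no intermediate, with everything happening in a single stage.

Unless something else is named, an energy here is an electronic energy at B3LYP-D3(BJ)/def2-SVP in the gas phase, and a barrier is counted from the minimum at the reactant end of the path. The bond orders are of Wiberg's kind, in the IAO basis and the charges are IAO charges.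

The bonds to watch are C5-C2 and C6-O1. 4% into the stretch of the path in which the bonds change, the electronic energy at B3LYP-D3(BJ)/def2-SVP in the gas phase stands at 8.1 kcal/mol above the minimum at the reactant end of the path; C5-C2 is 1.54 Å long (bond order 0.91), C6-O1 is 1.64 Å long (0.80).

Where does the transition state lie? The transition state comes at 51% of the stretch of the path in which the bonds change. The blind forecast that the transition state would be central holds: judged by how far the bond changes have come, the transition state is central.

How high is the climb to it? The calculation gives a 31.4 kcal/mol barrier in electronic energy above the minimum at the reactant end of the path at B3LYP-D3(BJ)/def2-SVP in the gas phase. Next to it stands a 38.1 kcal/mol barrier in electronic energy above the minimum at the reactant end of the path at ωB97M-V/def2-TZVP//B3LYP-D3(BJ)/def2-SVP in the gas phase. The blind forecast of 32.0 kcal/mol for the barrier in electronic energy above the minimum at the reactant end of the path at B3LYP-D3(BJ)/def2-SVP in the gas phase came out 0.6 kcal/mol too high, which counts as a hit.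

Do C5-C2 and C6-O1 change together or one after the other? C6-O1 is half changed at 38% of the stretch of the path in which the bonds change, and C5-C2 is half changed at 60% of that stretch. At the transition state, C5-C2 is less advanced than C6-O1. As to the sequence, the blind forecast that C6-O1 would change before C5-C2 along the path holds: along the path C5-C2 lags behind C6-O1. The forecast that the path would run in one stage holds: along the path the bonds change in one stage.

The atoms to look at past the saddle are C2 and O1. 99% into the stretch of the path in which the bonds change, the electronic energy at B3LYP-D3(BJ)/def2-SVP in the gas phase stands at 10.7 kcal/mol above the minimum at the reactant end of the path; C5-C2 is 2.37 Å long (bond order 0.08), C6-O1 is 2.55 Å long (0.02).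

The point at 99% of that stretch is not the path's end: its energy stands 20.8 kcal/mol above the minimum at the product end of the path. The step comes out with a -10.1 kcal/mol reaction energy in electronic energy between the minima at the two ends of the path at B3LYP-D3(BJ)/def2-SVP in the gas phase.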